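Look first at what sits around the reacting atoms in `[CH2:2]=[CH:7]/[C:3](=[CH:1]\[CH:8]=[CH:4]/[CH3:6])c1c(F)c(F)c(F)c(F)c1F`. The chain ends in a methyl group, C6, and that carbon is joined to C4, which has a double bond to C8. C8 is joined to C1, and C1 has a double bond to C3. C3 bears the pentafluorophenyl ring and a vinyl group, C7 double-bonded to C2. So one methyl hydrogen, H6, has two possible landing sites on the same conjugated chain: C3, with the ring and the vinyl group attached, or C2, a bare methylene end.

Both paths break H6-C6. On both, C6-C4 rises to a double bond, C8-C1 rises to a double bond, C4-C8 drops to a single bond and C1-C3 drops to a single bond. The one-five hydrogen shift to Z-alkene stops there: H6-C3 forms, and C3 becomes a carbon with four single bonds, as in `[CH2:6]=[CH:4]/[CH:8]=[CH:1]\[C@@H:3](C=C)c1c(F)c(F)c(F)c(F)c1F`. The one-seven hydrogen shift to EZ-alkenes reaches on into the vinyl group: H6-C2 forms, C3-C7 rises to a double bond and C7-C2 drops to a single bond, giving `[CH2:6]=[CH:4]/[CH:8]=[CH:1]\[C:3](=[CH:7]/[CH3:2])c1c(F)c(F)c(F)c(F)c1F`. In that product C3 has a double bond to C7, with the ring attached.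

The forecaster reasoned that C3 would turn tetrahedral in the one-five shift and that the ring and the vinyl group would lose conjugation with the remaining diene. The forecaster thought that this loss would add to the demands of a tight hydrogen transfer, and it expected no help from the fluorinated ring. The forecaster pictured C3 staying planar in the one-seven shift, with the product conjugated from the ring along the whole chain. It expected delocalization across the chain already at the transition state, and it judged that the twist of the chain would add a small penalty. The forecaster expected that the one-seven shift would have the lower barrier, and it also guessed the size of the gap.

Energies are given in electronic energy at ωB97M-V/def2-TZVP//B3LYP-D3(BJ)/def2-SVP in the gas phase, unless something else is named, and a barrier is counted from the reactant at its lowest located minimum. On the order of the two paths, the blind forecast that the one-seven hydrogen shift to EZ-alkenes path would have the lower barrier holds: the barrier in electronic energy above the reactant at its lowest located minimum at ωB97M-V/def2-TZVP//B3LYP-D3(BJ)/def2-SVP in the gas phase on the one-seven hydrogen shift to EZ-alkenes path, 28.4 kcal/mol, is lower than that on the one-five hydrogen shift to Z-alkene path, 43.1 kcal/mol. The blind forecast of 9.0 kcal/mol for the gap by which the one-seven hydrogen shift to EZ-alkenes path would lie below the other, both barriers taken in electronic energy above the reactant at its lowest located minimum at ωB97M-V/def2-TZVP//B3LYP-D3(BJ)/def2-SVP in the gas phase, came out 5.7 kcal/mol too small.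

Now to the transition states, one bond at a time. By bond order is meant the Wiberg bond order in the IAO basis, at B3LYP-D3(BJ)/def2-SVP. The bond that forms on the one-five path is H6-C3. H6-C3 stands at 48% of its change in bond order at the transition state of the one-five hydrogen shift to Z-alkene path. The one-seven path forms H6-C2 in its place. H6-C2 stands at 48% of its change in bond order at the transition state of the one-seven hydrogen shift to EZ-alkenes path, and at the transition state of the one-seven hydrogen shift to EZ-alkenes path, H6-C6 and H6-C2 are about equally far along. The transition state is central in both paths. Set side by side, the two paths are about the same in the mean share of their change in bond order that the two forming and breaking bonds have made, the share of its change in bond order that H6-C6 has made and the synchronicity, all at the transition state.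

For the barriers themselves, the barrier in electronic energy above the reactant at its lowest located minimum at ωB97M-V/def2-TZVP//B3LYP-D3(BJ)/def2-SVP in the gas phase of the one-seven hydrogen shift to EZ-alkenes path lies 14.7 kcal/mol below that of the one-five hydrogen shift to Z-alkene path. The one-seven hydrogen shift to EZ-alkenes path is favoured over the one-five hydrogen shift to Z-alkene path, of the paths computed.

Turning from the saddle points to the products, the reaction energy in electronic energy between the separate, relaxed molecules of the two sides at ωB97M-V/def2-TZVP//B3LYP-D3(BJ)/def2-SVP in the gas phase on the one-seven hydrogen shift to EZ-alkenes path, 0.6 kcal/mol, is lower than that on the one-five hydrogen shift to Z-alkene path, 6.4 kcal/mol. Finally comes the method that supplied the geometries, where the barrier in electronic energy above the reactant at its lowest located minimum at B3LYP-D3(BJ)/def2-SVP in the gas phase on the one-five hydrogen shift to Z-alkene path, 41.5 kcal/mol, is higher than that on the one-seven hydrogen shift to EZ-alkenes path, 22.5 kcal/mol.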